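Student: When someone quotes the barrier for isoprene adding to the dimethylamide of acrylic acid, which number do they mean?

Start with the two molecules as drawn. The diene `C[C:8]([CH:5]=[CH2:2])=[CH2:6]` carries a methyl group on C8, an inner carbon of its four-carbon chain, and its two ends C2 and C6 are plain methylene groups. The partner `CN(C)C(=O)[CH:7]=[CH2:3]` has the dimethylamide group on C7, while C3 is an unsubstituted methylene end. In the product `CN(C)C(=O)[C@@H:7]1[CH2:2][CH:5]=[C:8](C)[CH2:6][CH2:3]1` a ring of six atoms has closed. C2-C7 forms and C6-C3 forms. C5-C8 rises to a double bond. C2-C5 drops to a single bond, C8-C6 drops to a single bond, and C7-C3 drops to a single bond. The path treated here has the exo shape, with the amide carbonyl group in the s-cis arrangement relative to the reacting C7-C3 double bond.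

What would one expect before any number? The forecaster reasoned that a tertiary amide should be the weakest of the common carbonyl helpers on an alkene, because donation from nitrogen would push up the alkene's accepting orbital. It thought the methyl group on the diene would help somewhat. The forecaster judged that the exo shape and the s-cis arrangement would each add something to the climb. It also expected the functional in question to give rather tall barriers for a cycloaddition. For the reaction energy, the forecaster argued that trading two pi bonds for two sigma bonds should release a great deal, and that the amide-bearing alkene would give up hardly any conjugation.

Now a convention is needed: what follows is electronic energy at ωB97M-V/def2-TZVP on geometries from B3LYP-D3(BJ)/def2-SVP in the gas phase wherever nothing else is named, with each barrier counted from the separated molecules. With that fixed, the calculation gives a barrier of 17.1 kcal/mol in electronic energy above the separated molecules at ωB97M-V/def2-TZVP//B3LYP-D3(BJ)/def2-SVP in the gas phase. On the barrier, the blind forecast of 23.5 kcal/mol for the barrier in electronic energy above the separated molecules at ωB97M-V/def2-TZVP//B3LYP-D3(BJ)/def2-SVP in the gas phase came out 6.4 kcal/mol too high. For the whole step the calculation gives a reaction energy of -47.6 kcal/mol in electronic energy between the separate, relaxed molecules of the two sides at ωB97M-V/def2-TZVP//B3LYP-D3(BJ)/def2-SVP in the gas phase. On that quantity, the blind forecast of -40.0 kcal/mol for the reaction energy in electronic energy between the separate, relaxed molecules of the two sides at ωB97M-V/def2-TZVP//B3LYP-D3(BJ)/def2-SVP in the gas phase came out 7.6 kcal/mol too high.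

The starting point of the count is the next thing to vary. The two partners can form a complex, and from there the calculation gives a barrier of 19.5 kcal/mol in electronic energy above the complex of the two partners at ωB97M-V/def2-TZVP//B3LYP-D3(BJ)/def2-SVP in the gas phase. At the level of the geometry itself, counted from the complex of the two partners the barrier in electronic energy at B3LYP-D3(BJ)/def2-SVP in the gas phase is 3.8 kcal/mol higher than counted from the separated molecules. The depth of the complex is no sharp number here: in a double-zeta basis close partners borrow each other's basis functions, and that lowers both the complex and the transition state by a few kcal/mol against the separated molecules.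

Then comes the level of theory, with the geometry kept as it is: the same saddle point gives a barrier in electronic energy above the separated molecules in the gas phase of 10.2 kcal/mol at B3LYP-D3(BJ)/def2-SVP, 14.0 kcal/mol at B3LYP-D3(BJ)/def2-TZVP, 13.5 kcal/mol at M06-2X/def2-SVP, 8.1 kcal/mol at PBE0-D3(BJ)/def2-SVP and 17.1 kcal/mol at ωB97M-V/def2-TZVP. Against the geometry's own level, going from B3LYP-D3(BJ)/def2-SVP to B3LYP-D3(BJ)/def2-TZVP//B3LYP-D3(BJ)/def2-SVP, in electronic energy in the gas phase, raises the barrier by 3.8 kcal/mol, and going from B3LYP-D3(BJ)/def2-SVP to M06-2X/def2-SVP//B3LYP-D3(BJ)/def2-SVP, in electronic energy in the gas phase, raises the barrier by 3.3 kcal/mol. With the third functional, going from B3LYP-D3(BJ)/def2-SVP to PBE0-D3(BJ)/def2-SVP//B3LYP-D3(BJ)/def2-SVP, in electronic energy in the gas phase, lowers the barrier by 2.1 kcal/mol.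

The medium comes at the end. According to the calculation, going from the gas phase to a conductor-like polarizable continuum model of toluene at B3LYP-D3(BJ)/def2-SVP, in electronic energy, moves the barrier by 0.8 kcal/mol, which counts as about the same. For the other continuum, going from the gas phase to a conductor-like polarizable continuum model of acetonitrile at B3LYP-D3(BJ)/def2-SVP, in electronic energy, raises the barrier by 1.5 kcal/mol.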